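On seeing the two structures, the forecaster pictured a transfer of two hydrogen atoms from one molecule to the two ends of a double bond in the other. The structures are `[H]/N=[CH:9]/[NH2:2]` and `[CH2:7]=[C:8](C)C`, and the products are `C[CH:8](C)[CH3:7]` and `N=[C:9]=[NH:2]`. As drawn, C9-H9 breaks and N2-H2 breaks in the molecule that holds the nitrogen atoms. C7-H9 forms at the methylene end of the alkene, and C8-H2 forms at the carbon atom that bears the two methyl groups. The six reacting atoms close a ring of six at the transition state.

The forecaster reasoned that the hydrogen on C9 sits in a strong bond and that the product with two cumulated double bonds gains only some stabilisation. It reasoned that the step would release some energy at best, so the barrier should be that of a reluctant transfer. The forecaster thought that the two methyl groups would help the neutral transfer hardly at all. For the geometry, the forecaster judged the bond from nitrogen to hydrogen to be the weaker and the more polar of the two breaking bonds. It therefore expected a stretched bond from nitrogen to hydrogen, and although that bond is in fact the stiffer one, it mistook the bond from carbon to hydrogen for the stiffer and expected it to be the more extended of the two. The forecaster argued that this bond would have to move further along the path before the new bond to C7 could take over. With hydrogens expected to sit about midway between their old and new partners, the forecaster concluded that the transition state would lie in the middle of the path.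

Now to the calculation, beginning with names: partner A is `[H]/N=[CH:9]/[NH2:2]`, which bears N2, H9, H2 and C9, and partner B is `[CH2:7]=[C:8](C)C`, which bears C7 and C8. The optimised saddle point is characterised by a single imaginary frequency of 1709i cm-1, and along the path the bonds change in one stage. The geometry is taken bond by bond, starting with the hydrogen that leaves carbon. The path starts with C9-H9 measuring 1.11 Å at the reactant end of the path, and the saddle point has C9-H9 measuring 1.43 Å at the transition state. The forecast of 1.38 Å for C9-H9 came out 0.05 Å too short, which counts as a hit. The hydrogen on nitrogen comes next, with N2-H2 measuring 1.01 Å at the reactant end of the path and then N2-H2 measuring 1.25 Å at the transition state. On this second length, the forecast of 1.30 Å for N2-H2 came out 0.05 Å too long, which counts as a hit. On the alkene side, C8-H2 at the transition state, 1.41 Å, is longer than C7-H9, 1.30 Å.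

How far each bond has come is a matter of bond order, and by bond order is meant the Wiberg bond order in the IAO basis, by charge the IAO charge, at B3LYP-D3(BJ)/def2-SVP. Among the breaking bonds, C9-H9 has made 59% of its change in bond order at the transition state, whereas N2-H2 has made 43% of its change in bond order. Among the forming bonds, C7-H9 has made 58% of its change in bond order, and C8-H2 has made 41% of its change in bond order. Over the whole set, the four forming and breaking bonds have made 50% of their change in bond order on average, and the calculation assigns a synchronicity of 0.89 at the transition state. As for the place of the saddle point on the path, the blind forecast that the transition state would be central holds: the transition state is central.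

The energies remain, and a convention is needed for them: what follows is electronic energy at M06-2X/def2-TZVP on geometries from B3LYP-D3(BJ)/def2-SVP in the gas phase wherever nothing else is named, with each barrier counted from the complex of the two partners. The two ends of the path are separated by a -3.1 kcal/mol reaction energy in electronic energy between the minima at the two ends of the path at M06-2X/def2-TZVP//B3LYP-D3(BJ)/def2-SVP in the gas phase. Bringing each partner into its shape at the saddle point has a cost, and the electronic distortion energy of partner B at B3LYP-D3(BJ)/def2-SVP in the gas phase, 19.4 kcal/mol, is smaller than that of partner A, 59.4 kcal/mol. Against these costs stands an electronic interaction energy of -30.7 kcal/mol between the two distorted partners at the transition state at B3LYP-D3(BJ)/def2-SVP in the gas phase. The climb itself comes out as a 63.0 kcal/mol barrier in electronic energy above the complex of the two partners at M06-2X/def2-TZVP//B3LYP-D3(BJ)/def2-SVP in the gas phase. The blind forecast of 36.0 kcal/mol for the barrier in electronic energy above the complex of the two partners at M06-2X/def2-TZVP//B3LYP-D3(BJ)/def2-SVP in the gas phase came out 27.0 kcal/mol too low.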